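`C[C-:8](C)/[NH+:5]=[N:1]\[CH2:4][CH3:9]`

Two bonds carry the change in this step: C8-C9 forms and C9-C4 breaks. In the reactant `C[C-:8](C)/[NH+:5]=[N:1]\[CH2:4][CH3:9]` the methyl carbon C9 is bonded to the methylene carbon C4, which in turn is bonded to N1. N1 is drawn doubly bonded to N5, and N5 carries a hydrogen and a formal positive charge. Its other neighbour, C8, holds two methyl groups and a formal negative charge. In the product `C[C:8](C)([NH:5][N:1]=[CH2:4])[CH3:9]` the methyl group stands on C8, which thereby carries three methyl groups, the formal charges are gone, N1-N5 has dropped to a single bond, and C4 is left as a terminal methylene end drawn doubly bonded to N1. The whole step is `C[C-:8](C)/[NH+:5]=[N:1]\[CH2:4][CH3:9]>>C[C:8](C)([NH:5][N:1]=[CH2:4])[CH3:9]`.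

The methyl group thus leaves one end of the chain C4, N1, N5, C8 and arrives at the other. The saddle point and the minima on both sides of it were optimised at B3LYP-D3(BJ)/def2-SVP, and the two other levels considered are single points on those structures. How high is the barrier of this methyl shift? How far does the number depend on the level at which it is evaluated?

A convention comes in before any energy: unless something else is named, an energy here is an electronic energy at B3LYP-D3(BJ)/def2-SVP in the gas phase, and a barrier is counted from the minimum at the reactant end of the path.

The shifts are taken up ahead of the barriers themselves. Set against B3LYP-D3(BJ)/def2-SVP, M06-2X/def2-TZVP//B3LYP-D3(BJ)/def2-SVP moves the barrier, counted from the minimum at the reactant end of the path, by 1.0 kcal/mol, which counts as about the same, both in electronic energy in the gas phase. Set against B3LYP-D3(BJ)/def2-SVP, ωB97M-V/def2-TZVP//B3LYP-D3(BJ)/def2-SVP moves the barrier, counted from the minimum at the reactant end of the path, by 0.1 kcal/mol, which counts as about the same, both in electronic energy in the gas phase.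

What is shown concerns these three levels and this one saddle point, and nothing beyond them is claimed. As for the barriers, keeping the structures of the saddle point and of the minima on both sides as B3LYP-D3(BJ)/def2-SVP gave them, the barrier in electronic energy above the minimum at the reactant end of the path in the gas phase is 46.8 kcal/mol at B3LYP-D3(BJ)/def2-SVP, 47.8 kcal/mol at M06-2X/def2-TZVP and 46.7 kcal/mol at ωB97M-V/def2-TZVP.

What remains is the energy balance between the two ends of the path. At the geometry's own level the calculation gives a -20.0 kcal/mol reaction energy in electronic energy between the minima at the two ends of the path at B3LYP-D3(BJ)/def2-SVP in the gas phase. The second level yields a -23.2 kcal/mol reaction energy in electronic energy between the minima at the two ends of the path at M06-2X/def2-TZVP//B3LYP-D3(BJ)/def2-SVP in the gas phase. The third level returns a -24.4 kcal/mol reaction energy in electronic energy between the minima at the two ends of the path at ωB97M-V/def2-TZVP//B3LYP-D3(BJ)/def2-SVP in the gas phase.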